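`C=C(C)[C@@H]1CC[C@H]2C[C:2](=[O:4])C[C@@H](C)[C@]2(C)C1.[RuH:1]<-1<-2<-3<-4<-5<-6([N](S(C)(=O)=O)CC[NH2:3]6)<-[cH]6[c]1([cH]2[cH]3[c]4(C)[cH]56)C(C)C`

The organic partner is a ketone built on two fused six-membered rings, its carbonyl carbon C2 bonded to O4 and flanked by two methylene groups, with an isopropenyl group on the other ring: `C=C(C)[C@@H]1CC[C@H]2C[C:2](=[O:4])C[C@@H](C)[C@]2(C)C1.[RuH:1]<-1<-2<-3<-4<-5<-6([N](S(C)(=O)=O)CC[NH2:3]6)<-[cH]6[c]1([cH]2[cH]3[c]4(C)[cH]56)C(C)C>>C=C(C)[C@@H]1CC[C@H]2C[C@H:2]([OH:4])C[C@@H](C)[C@]2(C)C1.[Ru:1]<-1<-2<-3<-4<-56([NH:3]CC[N]6S(=O)(=O)C)<-[c]6([cH]5[cH]1[c]2(C(C)C)[cH]3[cH]46)C`. At the start Ru1 carries cymene and a mesylated ethylenediamine. Besides these ligands the metal holds H1, and N3, the nitrogen of the chelate without the sulfonyl group, holds H3. The change drawn is a transfer of two hydrogens, one from ruthenium and one from nitrogen, to a carbonyl group. As drawn, C2-H1 and O4-H3 form while Ru1-H1 and N3-H3 break. The source of both energies and geometries is OrbMol v2, a neural network potential. The two molecules form one complex at the start and at the end.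

The forecaster was given the drawing, the kind of step, the method and a note on the starting form, and no number. The forecaster judged that the cymene ring stayed fully bound as a spectator while the hydride left. It reasoned that the mesyl group drew electron density away, making the hydride somewhat less hydridic but the proton on N3 more acidic and the amido product more stable. It regarded the ketone as a fairly poor electrophile, unconjugated and with an approach not badly hindered, and it expected nothing from the distant isopropenyl group. It expected one concerted, asynchronous six-membered saddle point, in which a hydrogen bond from H3 to O4 organised the start, H1 moved to C2 first, and H3 followed with little resistance. It judged the barrier modest, a little above that of an aryl ketone. It reasoned that forming the alcohol gained energy while the metal paid for a strained unsaturated amido fragment, which placed the end only slightly above the start if the alcohol stayed hydrogen-bonded to N3. At the saddle point it expected C2-H1 well shortened but still long, and Ru1-H1 only a little stretched.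

The hydride comes first. At the transition state C2-H1 comes to 1.24 Å, and at the saddle point Ru1-H1 reads 1.82 Å. For C2-H1 at the transition state the guess stood at 1.52 Å, 0.28 Å too long, and for Ru1-H1 at the saddle the forecast stood at 1.74 Å, 0.08 Å too short. The proton comes next. N3-H3 reads 1.19 Å at the saddle, and O4-H3 is 1.30 Å at the transition state. The remaining atoms and angles complete the picture. O4-C2 measures 1.33 Å at the transition state, and Ru1-N3 is 2.09 Å in the transition structure. The angle Ru1-H1-C2 measures 151° at the saddle point, and at the transition state the angle N3-H3-O4 comes to 165°. At the transition state the hydride lies nearer to carbon than to the metal but still bridges both, and the proton is on the move. No bond lengths are given for the start and the end, as too few were checked. Energies come last. OrbMol v2 imitates ωB97M-V/def2-TZVPD; a small network trained at this level on like steps corrected its electronic energies. Electronic energies include no zero-point energy, while a hydrogen moves in this step. Gas-phase electronic energy is meant, measured from the starting form. The step carries a barrier that comes to 17.0 kcal/mol, with 13.0 kcal/mol for the reverse step. Just one starting conformer and arrangement of the partners was followed. Counted from the start, the final form is 4.0 kcal/mol higher. The guess for the barrier, 10.0 kcal/mol, ended up 7.0 kcal/mol too low, and for end minus start the forecast was 2.0 kcal/mol, 2.0 kcal/mol too low. A stop on the way, at an ion pair in which only the hydride has moved, is not ruled out by this method, and it would mean a second saddle point.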